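`C[C:9](C)=[C:8](O)/[N:5]=[CH:3]/N`

Before any energy is trusted, what has to happen to the bonds? One bond forms: C9-C3. Three others are reshuffled around it. C8-C9 drops to a single bond, C8-N5 rises to a double bond, and C3-N5 drops to a single bond. Nothing breaks outright.

The starting molecule is the open chain `C[C:9](C)=[C:8](O)/[N:5]=[CH:3]/N`. C9 carries two methyl groups, C8 carries the hydroxyl group, N5 links C8 to C3, and C3 carries the amino group. C9 and C3 are the two ends of the chain C9, C8, N5, C3, so joining them closes a ring. The result is `C[C:9]1(C)[C:8](O)=[N:5][CH:3]1N`, a ring of four members as drawn. At the saddle point the reacting atoms form a ring of four atoms as well.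

So much can be read from the structures. What cannot be read from them is the height of the climb, and a sceptic asks at once: a height by which convention? Here is the convention: unless something else is named, an energy here is an electronic energy at B3LYP-D3(BJ)/def2-SVP in the gas phase, and a barrier is counted from the minimum at the reactant end of the path. The saddle point and the minima on both sides were optimised at B3LYP-D3(BJ)/def2-SVP, and every other level named below is a single point on those structures.

How high is the climb at the level that found the geometries? The closure of the chain costs a barrier of 32.9 kcal/mol in electronic energy above the minimum at the reactant end of the path at B3LYP-D3(BJ)/def2-SVP in the gas phase. And where does the ring end up against the chain? For this the calculation gives a reaction energy in electronic energy between the minima at the two ends of the path at B3LYP-D3(BJ)/def2-SVP in the gas phase that comes to 11.7 kcal/mol.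

A single figure is a figure at a single level. How does it stand at the other three? The spread of the barrier is this: keeping the structures of the saddle point and of the minima on both sides as B3LYP-D3(BJ)/def2-SVP gave them, the barrier in electronic energy above the minimum at the reactant end of the path in the gas phase is 32.9 kcal/mol at B3LYP-D3(BJ)/def2-SVP, 33.6 kcal/mol at B3LYP/def2-SVP, 33.6 kcal/mol at M06-2X/def2-TZVP and 32.0 kcal/mol at ωB97M-V/def2-TZVP.

What is each of these differences worth? Take the levels by name, beginning with the same basis set. For this comparison, in electronic energy in the gas phase, the change from B3LYP-D3(BJ)/def2-SVP to B3LYP/def2-SVP//B3LYP-D3(BJ)/def2-SVP moves the barrier, counted from the minimum at the reactant end of the path, by 0.8 kcal/mol, which counts as about the same. The ring closure there has a reaction energy in electronic energy between the minima at the two ends of the path at B3LYP/def2-SVP//B3LYP-D3(BJ)/def2-SVP in the gas phase that comes to 12.6 kcal/mol.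

Next comes the first of the two levels with the other basis set. Here, in electronic energy in the gas phase, the change from B3LYP-D3(BJ)/def2-SVP to M06-2X/def2-TZVP//B3LYP-D3(BJ)/def2-SVP moves the barrier, counted from the minimum at the reactant end of the path, by 0.7 kcal/mol, which counts as about the same. Its single points yield a reaction energy in electronic energy between the minima at the two ends of the path at M06-2X/def2-TZVP//B3LYP-D3(BJ)/def2-SVP in the gas phase that comes to 8.2 kcal/mol.

One level remains to be asked the same two questions. As to the barrier, in electronic energy in the gas phase, the change from B3LYP-D3(BJ)/def2-SVP to ωB97M-V/def2-TZVP//B3LYP-D3(BJ)/def2-SVP moves the barrier, counted from the minimum at the reactant end of the path, by 0.8 kcal/mol, which counts as about the same. As to the two ends of the path, the single points leave a reaction energy in electronic energy between the minima at the two ends of the path at ωB97M-V/def2-TZVP//B3LYP-D3(BJ)/def2-SVP in the gas phase that comes to 5.7 kcal/mol.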